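In `Cl[c:3]1o[cH:7][cH:2][cH:4]1` a chlorine sits on C3, next to the ring oxygen, while C7 on the other side of that oxygen bears a hydrogen. In `O=C/[CH:5]=[CH:6]/Cl` the aldehyde group stands on C5 and a chlorine on C6. The product `O=C[C@H:5]1[C@@:3]2(Cl)O[C@H:7]([CH:2]=[CH:4]2)[C@@H:6]1Cl` shows what has to happen. C3-C5 forms and C7-C6 forms, C3-C4 and C2-C7 each drop to a single bond, C5-C6 drops to a single bond, and C4-C2 rises to a double bond. The ring oxygen ends as a bridge between C3 and C7. At the exo, s-cis transition state the reacting atoms form a ring of six atoms.

The forecaster reasoned that the aldehyde group makes the alkene electron-poor and that this drives its reaction with the furan. It reasoned that the chlorine on C3 pulls density out of the furan and that this should push the barrier above that of a bare furan. The chlorine on C6 and the s-cis form of the enal were each expected to cost something more. For the reaction energy the forecaster thought that two new single bonds are paid for with two double bonds and the special stability of the furan ring, so that the release of energy should be mild.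

A convention comes before the energies: unless something else is named, an energy here is an electronic energy at ωB97M-V/def2-TZVP on geometries from B3LYP-D3(BJ)/def2-SVP in the gas phase, and a barrier is counted from the separated molecules. For this saddle point the calculation gives a barrier in electronic energy above the separated molecules at ωB97M-V/def2-TZVP//B3LYP-D3(BJ)/def2-SVP in the gas phase that comes to 20.9 kcal/mol. The blind forecast of 21.5 kcal/mol for the barrier in electronic energy above the separated molecules at ωB97M-V/def2-TZVP//B3LYP-D3(BJ)/def2-SVP in the gas phase was 0.6 kcal/mol too high, which counts as a hit. The product side lies at a -14.9 kcal/mol reaction energy in electronic energy between the separate, relaxed molecules of the two sides at ωB97M-V/def2-TZVP//B3LYP-D3(BJ)/def2-SVP in the gas phase. On this energy, the blind forecast of -13.0 kcal/mol for the reaction energy in electronic energy between the separate, relaxed molecules of the two sides at ωB97M-V/def2-TZVP//B3LYP-D3(BJ)/def2-SVP in the gas phase was 1.9 kcal/mol too high, which counts as a hit.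

The starting point of the count is the next thing to vary. The two partners form a complex, and from it the same saddle point has a barrier in electronic energy above the complex of the two partners at ωB97M-V/def2-TZVP//B3LYP-D3(BJ)/def2-SVP in the gas phase that comes to 25.4 kcal/mol.

Next the level of theory is varied: with the saddle point and the minima on both sides kept as optimised at B3LYP-D3(BJ)/def2-SVP, the barrier in electronic energy above the separated molecules in the gas phase comes to 15.9 kcal/mol at B3LYP-D3(BJ)/def2-SVP, 21.4 kcal/mol at M06-2X/def2-TZVP, 13.0 kcal/mol at PBE0-D3(BJ)/def2-SVP, 19.3 kcal/mol at ωB97X-D/def2-SVP and 20.9 kcal/mol at ωB97M-V/def2-TZVP. The medium comes last. For acetonitrile, going from the gas phase to a conductor-like polarizable continuum model of acetonitrile at B3LYP-D3(BJ)/def2-SVP, in electronic energy, moves the barrier, counted from the separated molecules, by 0.7 kcal/mol, which counts as about the same. For toluene, going from the gas phase to the SMD (solvation model based on density) continuum model of toluene at B3LYP-D3(BJ)/def2-SVP, in electronic energy, moves the barrier, counted from the separated molecules, by 0.4 kcal/mol, which counts as about the same.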